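Bonds to make and break, by the labels in the drawing: `CC(=O)[N-:6]/[N+:1](C)=[N:2]/C.CC(=O)O[CH:4]=[CH2:3]>>CC(=O)O[C@H:4]1[N:2](C)[N:1](C)[N:6](C(C)=O)[CH2:3]1`. As drawn, from left to right, this step is a 1,3-dipolar cycloaddition of an azimine to an alkene. N2-C4 and N6-C3 are the two bonds to make, and no bond breaks as drawn. N2-N1 drops to a single bond, and C4-C3 drops to a single bond. The azimine is a chain of three nitrogens with N1 in the middle, and N1 carries a methyl group and the formal plus charge. N2, the end joined to N1 by the double bond, carries a methyl group. N6, the other end, carries an acetyl group and the formal minus charge. The alkene is vinyl acetate: C4 carries one hydrogen and the acetoxy group, bound through its oxygen, and C3 is a methylene end. N2-C4 ties the methyl-bearing end of the azimine to the acetoxy carbon, and N6-C3 ties the acetyl-bearing end to the methylene carbon. The product is a five-membered ring of three nitrogens and two carbons, with no formal charges, and C4 is its drawn stereocentre. All barriers rest on electronic energies from B3LYP-D3(BJ)/def2-SVP; barriers are heights above the separated molecules; the structures are the gas-phase ones throughout, and a solvent model is laid on them in single-point calculations. The transition state computed for this step is the endo one. For this step the calculation gives a barrier of 7.0 kcal/mol in the gas phase and of 12.0 kcal/mol in a conductor-like polarizable continuum model of acetonitrile, and the shift is +5.0 kcal/mol. With 203 steps of this class counted, the same change of medium shifts the barrier by +4.1 kcal/mol in the median, and by +1.7 kcal/mol to +6.3 kcal/mol in eight of ten; this step belongs to those counted and lies within that span. When a further step of the class is taken up, add 4.1 kcal/mol to its barrier in the gas phase to estimate the one in the conductor-like model of acetonitrile; that estimate has a margin of 2.4 kcal/mol, the farthest that the span runs from its median; the margin takes up the spread of the shift: how near a continuum model comes to a real solvent is another matter; the margin of this class is larger than half of its median shift (2.4 kcal/mol against 4.1 kcal/mol): in eight of ten counted steps the barrier shifts the same way, by +1.7 kcal/mol at one end and +6.3 kcal/mol at the other. On the present step 7.0 kcal/mol plus 4.1 kcal/mol comes out at 11.1 kcal/mol, beside 12.0 kcal/mol computed in the conductor-like model of acetonitrile, and that leaves 0.9 kcal/mol, inside the margin; had nothing been added, 5.0 kcal/mol would lie between the two. On the same geometries the more reliable ωB97M-V/def2-TZVP gives this step a gas-phase barrier of 16.7 kcal/mol.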